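Which bonds change in this ring closure, and which way and how far is its barrier corrected? The groups on and next to the reacting atoms can be read off the drawing: `C/[C:5](=[N:6]\C1CC1)[N-:4][N+:9]#[C:3]c1ccc(F)cc1>>C[c:5]1[n:6](C2CC2)[c:3](-c2ccc(F)cc2)[n:9][n:4]1`. The step drawn here, read from left to right, is a ring closure of an N-imidoyl nitrile imine to a 4H-1,2,4-triazole. C3 is the carbon end of the nitrile imine unit: it carries a para-fluorophenyl group and is triple-bonded to N9, which has a formal positive charge. N9 is bonded to N4, which has a formal negative charge. N4 is bonded to C5, the carbon of the imidoyl unit. C5 carries a methyl group and is double-bonded to N6, the imine nitrogen, which carries a cyclopropyl group. The open chain runs C3, N9, N4, C5, N6, with C3 and N6 at its two ends and no bond between them. One bond forms and none breaks: C3-N6 forms and joins the two ends of the chain. The triple bond C3-N9 drops to a double bond. The double bond C5-N6 drops to a single bond. N4-C5 rises to a double bond. The new bond closes a five-membered ring, and the formal charges on N4 and N9 are gone. N6 now bears its cyclopropyl group between C3 and C5 in the ring, and C3 bears the para-fluorophenyl group beside the new bond. Both barriers start from the reactant at its lowest located minimum; B3LYP-D3(BJ)/def2-SVP, gas phase, is the level of geometries, harmonic frequencies and energies alike; in this class one molecule passes through the saddle point. A barrier with zero-point energy is the electronic barrier plus the change in the energy that vibrations retain at absolute zero. This step's correction, -0.4 kcal/mol, is the barrier with zero-point energy, 4.7 kcal/mol, less the electronic barrier, 5.1 kcal/mol. 65 steps of the class are counted: their median correction is -0.5 kcal/mol, and four of five run from -0.6 kcal/mol to -0.4 kcal/mol; this step's correction lies at the upper end of that range. On a further step of the class take 0.5 kcal/mol off the electronic barrier and keep a margin of 0.1 kcal/mol: that held in at least four of five counted steps. Here: 5.1 kcal/mol less 0.5 kcal/mol leaves 4.6 kcal/mol, against 4.7 kcal/mol computed: 0.1 kcal/mol apart, inside the margin.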